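The question is which bonds change in `[H]/[N:5]=[N:8]/[C:2](N)(O)[CH:6]=O>>N/[C:2](O)=[N:8]/[NH:5][CH:6]=O`, how far its barrier moves between two kinds of calculation, and what to allow for on a next step of its class. N5-C6 forms and C2-C6 breaks; in the same step C2-N8 rises to a double bond and N5-N8 drops to a single bond. A class means here the same pattern of bonds that form, break or change their order, between the same elements; its members are steps of two public data sets, computed anew.

The reactant is an open chain with four reacting atoms: C2, N8, N5 and C6. C2 carries four groups: an amino group, a hydroxyl group, the formyl carbon C6 and N8. N8 bears no hydrogen and links C2 to N5. N5 stands at the end of the chain, doubly bonded to N8 and bearing one hydrogen. C6 bears one hydrogen and a doubly bonded oxygen. The reactant and the product hold the same atoms, and the step is an isomerisation. The formyl group passes as a whole from C2 to N5, across N8, with its hydrogen and its oxygen still on C6. The amino and hydroxyl groups stay on C2, and none of their bonds changes. No hydrogen changes its atom either. At the saddle point, C2, N8, N5 and C6 form a ring of four atoms. The product is an open chain again. New in it are the bond N5-C6, with the formyl group now on N5 beside that atom's hydrogen, and the double bond C2-N8, with C2 now bearing three groups: the amino group, the hydroxyl group and N8.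

Counted from the minimum at the reactant end of the path: electronic energies, gas phase, geometries from B3LYP-D3(BJ)/def2-SVP throughout. From M06-2X/def2-TZVP to ωB97M-V/def2-TZVP this step's barrier goes from 40.0 kcal/mol to 39.8 kcal/mol: by -0.2 kcal/mol. The class's own record, 30 steps computed alike: a median move of -0.2 kcal/mol, eight of ten from -0.7 kcal/mol to +0.5 kcal/mol: this step lies inside that span. Between M06-2X/def2-TZVP and ωB97M-V/def2-TZVP the class's median move is small, -0.2 kcal/mol: on a next step of this class computed alike it is the allowance that counts: 0.7 kcal/mol around the barrier at M06-2X/def2-TZVP with the median added, as in eight of ten or more of these steps. For this step the sum is 39.8 kcal/mol and the barrier at ωB97M-V/def2-TZVP 39.8 kcal/mol: 0.0 kcal/mol apart, within the allowance; taken as it is, the barrier at M06-2X/def2-TZVP misses that at ωB97M-V/def2-TZVP by 0.2 kcal/mol; this step is one of the 30 steps counted.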